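`CC(C)(C)/[CH:9]=[CH:7]/[C+](F)[CH:4]=[CH2:2]`

Reading along the chain as drawn: C9 carries a tert-butyl group and one hydrogen, its neighbour C7 carries one hydrogen, the unlabelled middle carbon carries a fluorine and the formal positive charge, C4 carries one hydrogen, and C2 is a methylene end. The whole step looks like this: `CC(C)(C)/[CH:9]=[CH:7]/[C+](F)[CH:4]=[CH2:2]>>CC(C)(C)[C@H:9]1[CH2:2][CH+:4]C(F)=[CH:7]1`. The step drawn here, read from left to right, is a 4 pi electrocyclic ring closure of a pentadienyl cation.

The reactant `[CH2:2]=[CH:4][C+](F)/[CH:7]=[CH:9]/C(C)(C)C` is an open five-carbon cation with no ring anywhere in it. The fluorine-bearing carbon stands between two carbon-carbon double bonds, C2-C4 on one side and C7-C9 on the other, and C7-C9 is drawn trans. The two ends of the chain are C2 and C9, one plain and one carrying the tert-butyl group, and they are the atoms that become joined: C2-C9 forms. The C2-C4 bond drops to a single bond, and C7-C9 drops to a single bond as well. Nothing leaves the molecule: the fluorine and the tert-butyl group keep their carbons, no bond breaks outright, and the step turns one cation into an isomer of the same charge.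

The product `CC(C)(C)[C@@H:9]1[CH:7]=C(F)[CH+:4][CH2:2]1` holds a new five-membered carbocycle. In that ring C9 is a stereocentre bearing the tert-butyl group and a hydrogen, C2 is a ring methylene, C4 bears the formal positive charge, and the fluorine-bearing carbon is drawn doubly bonded to C7.

Counted from the reactant at its lowest located minimum: electronic energies, gas phase, geometries from B3LYP-D3(BJ)/def2-SVP throughout. From M06-2X/def2-TZVP to ωB97M-V/def2-TZVP this step's barrier goes from 18.7 kcal/mol to 17.5 kcal/mol: by -1.2 kcal/mol. That move has a median of -1.2 kcal/mol in its class (188 steps computed alike) and runs from -1.7 kcal/mol to -0.8 kcal/mol in eight of ten: this step lies inside that span. For a next step of this class computed alike: add the class's median to the barrier at M06-2X/def2-TZVP and allow for 0.5 kcal/mol: in eight of ten or more of these steps the sum lay that near the barrier at ωB97M-V/def2-TZVP. On this step itself 18.7 kcal/mol with the median added gives 17.5 kcal/mol, 0.0 kcal/mol from the 17.5 kcal/mol at ωB97M-V/def2-TZVP: within that allowance; with nothing added the two barriers lie 1.2 kcal/mol apart; this step is one of the 188 steps counted.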